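Study notes, silyl vinyldiazo ring closure. Start from the drawing, `C[Si](C)(C)[C:8]([CH:7]=[CH2:3])=[N+:6]=[N-:9]>>C[Si](C)(C)[C:8]1=[CH:7][CH2:3][N:9]=[N:6]1`, and read off what sits where. C8 carries three things: the trimethylsilyl group, the diazo unit (N6 bound to C8, N9 at the outer end) and the vinyl group (C7 bound to C8, the methylene C3 at the outer end). So the reacting chain runs C3, C7, C8, N6, N9, five atoms in a row, with the silicon group attached to the middle atom. The formal charges are plus on N6 and minus on N9; the right-hand side carries none. The step drawn here, read from left to right, is a 1,5-electrocyclisation of a vinyldiazo compound to a 3H-pyrazole.

Now the bookkeeping from the two drawings. The two outer atoms of the chain get joined: C3-N9 forms, and that is the one new bond. C7-C8 rises to a double bond, C3-C7 drops to a single bond and C8-N6 drops to a single bond. N6-N9 is drawn double on both sides. On the right, N9 is bonded to C3 and N6, and N6 to N9 and C8. C3 keeps its two hydrogens, C7 keeps its one, and the trimethylsilyl group stays on C8. The right-hand molecule is drawn as a five-membered ring. The drawings settle the connectivity and leave the energies open.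

Ground rules before any numbers come in: barriers are counted from the minimum at the reactant end of the path; unless something else is named they are given in electronic energy, in the gas phase, at B3LYP-D3(BJ)/def2-SVP. Likewise, by bond order is meant the Wiberg bond order in the IAO basis.

On to the path, from the open chain towards the ring. The atoms to watch are C3 and N9. At 1% of the stretch of the path in which the bonds change the electronic energy at B3LYP-D3(BJ)/def2-SVP in the gas phase is 16.3 kcal/mol above the minimum at the reactant end of the path, with C3-N9 at 2.56 Å (bond order 0.13). How high is the top of the climb that closes C3-N9? The calculation finds a barrier in electronic energy above the minimum at the reactant end of the path at B3LYP-D3(BJ)/def2-SVP in the gas phase that comes to 28.9 kcal/mol. Beside it stands a barrier in electronic energy above the minimum at the reactant end of the path at ωB97M-V/def2-TZVP//B3LYP-D3(BJ)/def2-SVP in the gas phase that comes to 28.7 kcal/mol. Where does the transition state lie? The transition state comes at 42% of the stretch of the path in which the bonds change. Judged by how far the bond changes have come, the transition state is central. How many stages does the path have? The path has a single stage. Where along the stretch does C3-N9 reach its midway mark? C3-N9 is half changed at 48% of the stretch of the path in which the bonds change.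

Back to C3 and N9, at the close of that stretch. At 100% of the stretch of the path in which the bonds change the electronic energy at B3LYP-D3(BJ)/def2-SVP in the gas phase is 1.5 kcal/mol above the minimum at the reactant end of the path, with C3-N9 at 1.56 Å (bond order 0.97). At 100% of that stretch the path is not yet at its end: the energy there lies 3.4 kcal/mol above the minimum at the product end of the path. The calculation gives a reaction energy of -1.9 kcal/mol in electronic energy between the minima at the two ends of the path at B3LYP-D3(BJ)/def2-SVP in the gas phase. B3LYP-D3(BJ)/def2-SVP puts this step's reaction energy too high: on the same geometries ωB97M-V/def2-TZVP gives -9.3 kcal/mol.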